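`[N-:9]=[N+:4]=[O:3].COc1ccc(C[C:5]#[CH:7])cc1`

What has to be made and broken between O3, C7, N9 and C5? You read it off the step as drawn: `[N-:9]=[N+:4]=[O:3].COc1ccc(C[C:5]#[CH:7])cc1>>COc1ccc(C[c:5]2[n:9][n:4][o:3][cH:7]2)cc1`. As drawn, from left to right, this step is a 1,3-dipolar cycloaddition of nitrous oxide to an alkyne.

On the left you have two molecules. One is nitrous oxide, an open chain of three atoms, N9, N4 and O3, drawn with a formal minus charge on N9 and a formal plus charge on N4. The other is a terminal alkyne whose triple bond runs between C5 and C7. What sits on those two carbons? C7 carries a hydrogen; C5 carries a methylene group bearing a benzene ring with a methoxy group para to it. On the right you have one molecule, an oxadiazole with a five-membered ring. Which bonds are new? Two: O3-C7 forms at the carbon with the hydrogen, and N9-C5 forms at the carbon with the methylene group. And what is gone? No pair of atoms comes apart in the drawing. C7-C5 is a triple bond on the left and a ring bond on the right; O3-N4 and N4-N9 are double bonds on the left and ring bonds on the right. The product as drawn carries no formal charges.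

A reaction energy here is the product side's energy less the reactant side's, taken between the separate, relaxed molecules of the two sides; throughout this class two molecules become one; a single level serves throughout, B3LYP-D3(BJ)/def2-SVP in the gas phase, for geometries and harmonic frequencies too; free energies are for ideal gases at 298.15 K, each species at 1 atm. In electronic energy the reaction energy is -45.2 kcal/mol, in free energy -29.9 kcal/mol: this step's correction comes to +15.3 kcal/mol. Two molecules end as one, so free motion has turned into vibration: the entropy term alone comes to +12.8 kcal/mol; zero-point energy and thermal enthalpy make up the other +2.5 kcal/mol of the correction. Over all 22,021 computed steps in which two molecules become one, whatever their class, none larger than 28 non-hydrogen atoms, around a median of +18.1 kcal/mol, four in five of the corrections lie from +16.1 kcal/mol to +19.7 kcal/mol; a step of an unknown class can go by this: add 18.1 kcal/mol to its electronic reaction energy, give or take 2.0 kcal/mol. That count is mostly of cycloadditions, though, and a whole class of any kind can lie outside its margin, often at about 15 kcal/mol. +15.6 kcal/mol is the median correction of 56 counted steps of this one class; four in five of them lie from +14.5 kcal/mol to +16.6 kcal/mol; this step lies inside that range. For a further step of the class: add 15.6 kcal/mol to its electronic reaction energy to obtain the one in free energy; margin 1.1 kcal/mol, as far as that range reaches from the median; what the margin covers is the correction's spread, not the error of a reaction energy. Here the rule by the count of molecules yields -27.1 kcal/mol and the calculation -29.9 kcal/mol: a gap of 2.8 kcal/mol, outside that rule's margin of 2.0 kcal/mol. Worked with the class's median, -45.2 kcal/mol plus 15.6 kcal/mol comes to -29.6 kcal/mol, 0.3 kcal/mol from the computed -29.9 kcal/mol, inside the class's margin of 1.1 kcal/mol; here the class's rule comes nearer.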